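`[H]/[O+]=[C-:1]\[O:4][CH2:9]C(O)C(O)O`

A: Two bonds carry this step. C9-C1 forms and C9-O4 breaks. The starting structure is `[H]/[O+]=[C-:1]\[O:4][CH2:9]C(O)C(O)O`, where the methylene carbon C9 hangs on O4, and O4 is bonded to C1, the carbon drawn with a negative formal charge next to a protonated, positively charged oxygen.

B: So C9 leaves O4 and lands on the neighbouring atom C1. What does that give?

A: The acid `OC(O)C(O)[CH2:9][C:1](O)=[O:4]`. C9 now sits on C1, and O4 is left with C1 as its only partner. In the drawing C1-O4 rises to a double bond, the bond from C1 to the protonated oxygen drops to a single bond, and the formal charges are gone.

B: Which atoms take part at the saddle point?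

A: C9, O4 and C1. At the saddle point these reacting atoms form a ring of three atoms.

B: Then the open questions are how high the climb is, and how far the number moves when the level changes. Before any figure, what is the convention?

A: Throughout, what follows is electronic energy at B3LYP-D3(BJ)/def2-SVP in the gas phase wherever nothing else is named, with each barrier counted from the minimum at the reactant end of the path. The saddle point and the minima on both sides were optimised at that level, and every other level is a single point on those geometries.

B: Start with the geometry's own level, then.

A: For the shift of C9 the calculation gives a barrier of 41.2 kcal/mol in electronic energy above the minimum at the reactant end of the path at B3LYP-D3(BJ)/def2-SVP in the gas phase. For the whole step it gives a reaction energy in electronic energy between the minima at the two ends of the path at B3LYP-D3(BJ)/def2-SVP in the gas phase that comes to -62.1 kcal/mol.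

B: And the next level, on the same set of geometries?

A: There the calculation gives a barrier of 44.4 kcal/mol in electronic energy above the minimum at the reactant end of the path at M06-2X/def2-TZVP//B3LYP-D3(BJ)/def2-SVP in the gas phase. Against the starting level, going from B3LYP-D3(BJ)/def2-SVP to M06-2X/def2-TZVP//B3LYP-D3(BJ)/def2-SVP, in electronic energy in the gas phase, raises the barrier, counted from the minimum at the reactant end of the path, by 3.2 kcal/mol.

B: What about the reaction energy there?

A: The calculation gives a reaction energy in electronic energy between the minima at the two ends of the path at M06-2X/def2-TZVP//B3LYP-D3(BJ)/def2-SVP in the gas phase that comes to -58.7 kcal/mol.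

B: One level remains. What does it make of the same saddle point?

A: The calculation gives a barrier of 42.0 kcal/mol in electronic energy above the minimum at the reactant end of the path at ωB97M-V/def2-TZVP//B3LYP-D3(BJ)/def2-SVP in the gas phase. Alongside it stands a reaction energy in electronic energy between the minima at the two ends of the path at ωB97M-V/def2-TZVP//B3LYP-D3(BJ)/def2-SVP in the gas phase that comes to -59.2 kcal/mol.

B: And the shift against the geometry's own level?

A: For the barrier, going from B3LYP-D3(BJ)/def2-SVP to ωB97M-V/def2-TZVP//B3LYP-D3(BJ)/def2-SVP, in electronic energy in the gas phase, moves the barrier, counted from the minimum at the reactant end of the path, by 0.8 kcal/mol, which counts as about the same.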